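`C[N:3]=[N+:2]=[N-:1].COC(OC)[C:4]#[CH:7]`

The ring in which the bonds change holds five atoms at the saddle point, N1, N2, N3, C7 and C4, and their labels stand in the reaction as drawn: `C[N:3]=[N+:2]=[N-:1].COC(OC)[C:4]#[CH:7]>>COC(OC)[c:4]1[n:1][n:2][n:3](C)[cH:7]1`. Along the azide chain, N3 carries the methyl group, N2 stands in the middle and N1 is the open end. C7 is the alkyne carbon with the hydrogen, and C4 is the alkyne carbon that carries the carbon with two methoxy groups. N3-N2 and N2-N1 are drawn as double bonds in the azide, C7-C4 as a triple bond in the alkyne. Two new bonds close the ring: N3-C7 joins the nitrogen with the methyl group to the carbon with the hydrogen, and N1-C4 joins the end nitrogen to the other alkyne carbon.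

As drawn, from left to right, this step is a 1,3-dipolar cycloaddition of an azide to an alkyne.

At which level were the structures found? The saddle point and the minima on both sides were optimised at B3LYP-D3(BJ)/def2-SVP. Every other level in this text is a single point on those geometries.

How high is the barrier on these structures? Here the level is B3LYP-D3(BJ)/def2-SVP in the gas phase, energies are told in electronic energy and a barrier is measured from the separated molecules, save where something else is named. The geometry's own level assigns the step a 13.2 kcal/mol barrier above the separated molecules, in electronic energy at B3LYP-D3(BJ)/def2-SVP in the gas phase.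

What do the other levels assign to the same saddle point? Taking the dispersion term away from the geometry's own level leaves an 18.3 kcal/mol barrier above the separated molecules, in electronic energy at B3LYP/def2-SVP//B3LYP-D3(BJ)/def2-SVP in the gas phase. The next single point yields a 17.1 kcal/mol barrier above the separated molecules, in electronic energy at ωB97X-D/def2-SVP//B3LYP-D3(BJ)/def2-SVP in the gas phase. The one after it brings an 18.7 kcal/mol barrier above the separated molecules, in electronic energy at ωB97X-D/6-311+G(d,p)//B3LYP-D3(BJ)/def2-SVP in the gas phase. The remaining level yields a 16.0 kcal/mol barrier above the separated molecules, in electronic energy at PBE0-D3(BJ)/def2-TZVP//B3LYP-D3(BJ)/def2-SVP in the gas phase.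

What does the whole step release from one side of the arrow to the other? The geometry's own level assigns it a -78.9 kcal/mol reaction energy between the separate, relaxed molecules of the two sides, in electronic energy at B3LYP-D3(BJ)/def2-SVP in the gas phase. With the dispersion term taken away, the step carries a -73.5 kcal/mol reaction energy between the separate, relaxed molecules of the two sides, in electronic energy at B3LYP/def2-SVP//B3LYP-D3(BJ)/def2-SVP in the gas phase. The next single point yields a -85.9 kcal/mol reaction energy between the separate, relaxed molecules of the two sides, in electronic energy at ωB97X-D/def2-SVP//B3LYP-D3(BJ)/def2-SVP in the gas phase. The one after it brings a -79.7 kcal/mol reaction energy between the separate, relaxed molecules of the two sides, in electronic energy at ωB97X-D/6-311+G(d,p)//B3LYP-D3(BJ)/def2-SVP in the gas phase. The remaining level yields a -81.6 kcal/mol reaction energy between the separate, relaxed molecules of the two sides, in electronic energy at PBE0-D3(BJ)/def2-TZVP//B3LYP-D3(BJ)/def2-SVP in the gas phase.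

How far does each barrier stand from the one at the geometry's own level? At B3LYP-D3(BJ)/def2-SVP, in electronic energy, the D3(BJ) dispersion term lowers the barrier, counted from the separated molecules, by 5.1 kcal/mol. For the next level, going from B3LYP-D3(BJ)/def2-SVP to ωB97X-D/def2-SVP//B3LYP-D3(BJ)/def2-SVP, in electronic energy in the gas phase, raises the barrier, counted from the separated molecules, by 3.9 kcal/mol. For the one after it, going from B3LYP-D3(BJ)/def2-SVP to ωB97X-D/6-311+G(d,p)//B3LYP-D3(BJ)/def2-SVP, in electronic energy in the gas phase, raises the barrier, counted from the separated molecules, by 5.5 kcal/mol. For the remaining level, going from B3LYP-D3(BJ)/def2-SVP to PBE0-D3(BJ)/def2-TZVP//B3LYP-D3(BJ)/def2-SVP, in electronic energy in the gas phase, raises the barrier, counted from the separated molecules, by 2.8 kcal/mol.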